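`CO[C@@H:3]1[C:7](=O)[CH:9]=[C:6]1O[Si](C)(C)C>>CO/[CH:3]=[C:6](/O[Si](C)(C)C)[CH:9]=[C:7]=O`

`CO[C@H:3]1[C:7](=O)[CH:9]=[C:6]1c1ccc(C(C)=O)cc1>>CO/[CH:3]=[C:6](/c1ccc(C(C)=O)cc1)[CH:9]=[C:7]=O`

The two reactions shown share their class: either one, taken from left to right as drawn, is an electrocyclic ring opening of a cyclobutenone to a vinylketene.

The trimethylsiloxy member and the 4-acetylphenyl member both start from a four-membered carbon ring made up of C3, C7, C9 and C6. In each, C3 carries a methoxy group and one hydrogen, C7 is a ring carbonyl carbon, C9 carries one hydrogen, and C6 carries the group that varies. The ring of the left-hand side holds its carbon-carbon double bond between C9 and C6. The right-hand side of each reaction is an open chain running from C3 through C6 and C9 to C7, and it ends in a ketene unit, with C7 bound to the carbonyl oxygen and to C9. The ring bond C7-C3 is lost. C6-C3, a single bond on the left-hand side, is a double bond on the right-hand side. C7-C9 is also single on the left-hand side and double on the right-hand side. C9-C6 drops to a single bond. The one group that is changed stands on C6, an atom whose bonds change, on both sides of each reaction. In the trimethylsiloxy member it is joined to C6 through its oxygen, and its silicon bears three methyl groups. In the 4-acetylphenyl member a benzene ring is joined to C6 through one ring carbon, and the acetyl group stands on the ring position opposite that carbon.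

Two reaction energies within 1.0 kcal/mol of each other are too close to call; otherwise the more negative one is named as the lower; reactants and products keep their gas-phase structures, and the solvent model is applied to these in a single-point calculation; one definition serves both members: right-hand side less left-hand side, taken between the reactant and the product, each at its lowest located minimum; the reaction energies compared are electronic ones, from the single level B3LYP-D3(BJ)/def2-SVP. The trimethylsiloxy member has a reaction energy of 3.7 kcal/mol in the gas phase, the 4-acetylphenyl member one of -4.6 kcal/mol; the 4-acetylphenyl member's reaction energy is the lower of the two, by 8.3 kcal/mol. Taken in a conductor-like polarizable continuum model of acetonitrile, the reaction energy is 5.5 kcal/mol in the trimethylsiloxy member's case and -3.4 kcal/mol in the 4-acetylphenyl member's: a difference of 8.9 kcal/mol, and the 4-acetylphenyl member lies lower. Subtracting the trimethylsiloxy member's reaction energy from the 4-acetylphenyl member's gives the energy of a formal exchange: the 4-acetylphenyl member's reaction forwards, the trimethylsiloxy member's backwards. On going from the gas phase to the conductor-like model of acetonitrile the reaction energy of the trimethylsiloxy member shifts by +1.8 kcal/mol, the one of the 4-acetylphenyl member by +1.2 kcal/mol: the difference goes from -8.3 kcal/mol to -8.9 kcal/mol, a change of 0.6 kcal/mol. In this class, where 275 pairs of 256 reactions are counted, one reaction energy shifts by 1.8 kcal/mol and a pair's difference by 0.5 kcal/mol (median sizes); in eight pairs out of ten the difference changes by 1.0 kcal/mol at most; a lower member is named in the gas phase in 198 pairs; in the conductor-like model of acetonitrile that member stays lower in 184, gives way in none, and the call is too close in 14; that count includes this pair. Given a further pair from this class, the difference in the gas phase is kept as the estimate in the conductor-like model of acetonitrile, with 1.0 kcal/mol either way covering eight cases out of ten; of the 198 ranked pairs the ranking survives in 184; the 0.5 kcal/mol of a difference compares with 1.8 kcal/mol for a reaction energy on its own: at least double; what is measured is the change of medium, not the error of the continuum model. Carried over unchanged, this pair's difference would be off by 0.6 kcal/mol, within the 1.0 kcal/mol allowed; the ranking is the same both times: the 4-acetylphenyl member lies lower in the gas phase and in the conductor-like model of acetonitrile.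

How often such an estimate holds was counted on some computed cases of the class; for further cases it may hold less often.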